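Which bonds have to change in `C[C:10]1=[CH:11][CH2:1][CH2:7][CH:4]=[C:2]1c1ccncc1.[CH:3]#[CH:5]>>C[c:10]1[cH:11][cH:1][cH:7][cH:4][c:2]1-c1ccncc1.[CH2:3]=[CH2:5]`? H1-C1 and C7-H7 break, while H1-C3 and H7-C5 form. The step drawn here, read from left to right, is a transfer of two hydrogens from a cyclohexadiene to an alkyne, drawn as one step. C1 and C7 are neighbours in the six-membered ring, and C1-C7 gains double-bond character. C3 and C5 are the two carbons of the alkyne, and each of them takes one hydrogen, which leaves C3-C5 drawn as a double bond.

A sceptic asks what the word barrier refers to here. How high is the saddle point, and above what? Does the number hold when the starting point moves, when the level of theory changes, or when a continuum surrounds the molecules?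

To begin with, here the level is ωB97M-V/def2-TZVP//B3LYP-D3(BJ)/def2-SVP in the gas phase, energies are told in electronic energy and a barrier is measured from the separated molecules, save where something else is named. On that footing, the saddle point carries a 34.2 kcal/mol barrier above the separated molecules, in electronic energy at ωB97M-V/def2-TZVP//B3LYP-D3(BJ)/def2-SVP in the gas phase.

The separated molecules are one starting point. The minimum at the reactant end of the path is another, since there the two partners lie as a complex. Seen from that minimum, the path has a 37.2 kcal/mol barrier above the complex of the two partners, in electronic energy at ωB97M-V/def2-TZVP//B3LYP-D3(BJ)/def2-SVP in the gas phase.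

How far apart do these two zeros lie on the level of the geometries? The answer is a clause of its own: counted from the complex of the two partners the barrier in electronic energy at B3LYP-D3(BJ)/def2-SVP in the gas phase is 4.3 kcal/mol higher than counted from the separated molecules. Keep basis-set superposition in mind: with a double-zeta basis, partners that sit close use each other's basis functions, so the complex and the saddle point both come out a few kcal/mol too low relative to the separated molecules.

Now hold the structures fixed and ask what the level alone does. In the calculation, on the geometries optimised at B3LYP-D3(BJ)/def2-SVP, the saddle point's and those of the minima on both sides, the barrier in electronic energy above the separated molecules in the gas phase comes to 23.3 kcal/mol at B3LYP-D3(BJ)/def2-SVP, 31.8 kcal/mol at ωB97X-D/6-311+G(d,p), 28.4 kcal/mol at ωB97X-D/def2-SVP, 31.8 kcal/mol at ωB97X-D/def2-TZVP and 34.2 kcal/mol at ωB97M-V/def2-TZVP.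

What does each of these amount to as a shift from the level of the geometries? Taking the double-zeta case, in electronic energy in the gas phase, the change from B3LYP-D3(BJ)/def2-SVP to ωB97X-D/def2-SVP//B3LYP-D3(BJ)/def2-SVP raises the barrier, counted from the separated molecules, by 5.1 kcal/mol. For the triple-zeta basis of the same functional, in electronic energy in the gas phase, the change from B3LYP-D3(BJ)/def2-SVP to ωB97X-D/def2-TZVP//B3LYP-D3(BJ)/def2-SVP raises the barrier, counted from the separated molecules, by 8.5 kcal/mol. With the remaining basis, in electronic energy in the gas phase, the change from B3LYP-D3(BJ)/def2-SVP to ωB97X-D/6-311+G(d,p)//B3LYP-D3(BJ)/def2-SVP raises the barrier, counted from the separated molecules, by 8.5 kcal/mol.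

One question on the surroundings remains: what does a continuum do to the count? Two models were tried for each of two solvents. For the one, at B3LYP-D3(BJ)/def2-SVP, in electronic energy, a conductor-like polarizable continuum model of toluene in place of the gas phase moves the barrier, counted from the separated molecules, by 0.7 kcal/mol: the two values count as about the same. With its second model, at B3LYP-D3(BJ)/def2-SVP, in electronic energy, the SMD (solvation model based on density) continuum model of toluene in place of the gas phase moves the barrier, counted from the separated molecules, by 0.6 kcal/mol: the two values count as about the same. For the other solvent, at B3LYP-D3(BJ)/def2-SVP, in electronic energy, a conductor-like polarizable continuum model of acetonitrile in place of the gas phase raises the barrier, counted from the separated molecules, by 1.2 kcal/mol. Its second model gives this: at B3LYP-D3(BJ)/def2-SVP, in electronic energy, the SMD (solvation model based on density) continuum model of acetonitrile in place of the gas phase raises the barrier, counted from the separated molecules, by 1.1 kcal/mol.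

Where does the step lead? The path ends with a -50.6 kcal/mol reaction energy between the minima at the two ends of the path, in electronic energy at ωB97M-V/def2-TZVP//B3LYP-D3(BJ)/def2-SVP in the gas phase. The geometry's own level has a -55.5 kcal/mol reaction energy between the minima at the two ends of the path, in electronic energy at B3LYP-D3(BJ)/def2-SVP in the gas phase.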